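Which bonds change in this step, and how high is its barrier: `FC(F)(F)c1ccc([N:5]=[N+:8]=[N-:3])cc1.CNC(=O)[CH:9]=[CH2:1]>>CNC(=O)[C@H:9]1[N:3]=[N:8][N:5](c2ccc(C(F)(F)F)cc2)[CH2:1]1`?

Take the bonds in turn, using the labels on the reacting atoms. Two bonds have to be made: N5-C1 forms, and N3-C9 forms. No bond breaks as drawn. C1-C9 drops to a single bond, and N5-N8 drops to a single bond. N3-N8 is drawn as a double bond on both sides of the arrow.

Now read the partners one at a time. In `FC(F)(F)c1ccc([N:5]=[N+:8]=[N-:3])cc1` a chain of three nitrogens runs from N5, which is bonded to the benzene ring, through N8 to the terminal N3. N8 carries a formal positive charge and N3 a formal negative one. The trifluoromethyl group stands on the same benzene ring, para to N5. In `CNC(=O)[CH:9]=[CH2:1]` C1 is the methylene end of the double bond, and C9 is the carbon that bears the methylamide group and one hydrogen.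

So the two ends of the nitrogen chain pair with the two ends of the carbon double bond. The nitrogen that bears the benzene ring, N5, pairs with the methylene end, C1, and the terminal N3 pairs with C9.

The product `CNC(=O)[C@H:9]1[N:3]=[N:8][N:5](c2ccc(C(F)(F)F)cc2)[CH2:1]1` closes these atoms into a ring of five as drawn, running C9, N3, N8, N5, C1 and back to C9. The one double bond in that ring lies between N3 and N8, and the formal charges are gone. N5 holds three bonds, to the benzene ring, to N8 and to C1. C9 holds the methylamide group, a hydrogen, C1 and N3, and it is drawn as a stereocentre.

At the saddle point of this step the reacting atoms form a ring of five atoms, and the amide carbonyl group lies s-cis to the reacting C1-C9 double bond.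

Each number in a solvent rests on single points at the gas-phase geometries, in electronic energy at B3LYP-D3(BJ)/def2-SVP, and is set against the gas phase; the barrier is counted from the complex of the two partners; up to 0.5 kcal/mol counts as about the same. For this saddle point the calculation finds a barrier of 19.1 kcal/mol in the gas phase. The conductor-like model lowers the barrier by 1.2 kcal/mol in acetonitrile and lowers it by 0.6 kcal/mol in toluene. SMD lowers the barrier by 2.1 kcal/mol in acetonitrile and lowers it by 1.6 kcal/mol in toluene. For toluene SMD leaves the barrier 1.0 kcal/mol below the conductor-like model's, the larger of the two gaps between the models. By charge is meant the IAO charge. The labelled atoms are the three nitrogens N5, N8 and N3 of the azide chain and the two carbons C1 and C9 of the double bond; at them N5-C1 and N3-C9 form, N5-N8 and C1-C9 each drop to a single bond, and N3-N8 stands double in both drawings. At the transition state the labelled atoms bear 0.27 e less charge, signs aside, than at the reactant end of the path. In every 100 steps computed alike whose labelled atoms bear over 0.10 e less charge, signs aside, at the transition state, acetonitrile in the conductor-like model lowers the barrier in 31, raises it in 33 and leaves it about the same in 36: this step belongs to the 31 with the lower barrier; in SMD acetonitrile lowers this step's barrier.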